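`CC(C)(C)[C@H:3]1[CH:1]=[CH:4][CH2:9][O:8][C:7]1=O>>CC(C)(C)/[CH:3]=[CH:1]/[CH:4]=[CH2:9].O=[C:7]=[O:8]`

`O=[C:7]1[O:8][CH2:9][CH:4]=[CH:1][C@@H:3]1c1ccncc1>>O=[C:7]=[O:8].c1cc(/[CH:3]=[CH:1]/[CH:4]=[CH2:9])ccn1`

Read from left to right, both reactions drawn here are of one class: each is a retro-hetero-Diels-Alder loss of carbon dioxide from a 3,6-dihydro-2-pyranone to a diene.

One group separates the two structures: the tert-butyl member carries a tert-butyl group on C3, and the 4-pyridyl member carries a 4-pyridyl group on that atom, joined through the ring carbon opposite the pyridine nitrogen. The rest of the drawing is common to both. The reactant in each case is a cyclic ester with a six-membered ring. Going round that ring, C3 is bonded to C1, C1 to C4 by a double bond, C4 to the methylene carbon C9, C9 to the ring oxygen O8, O8 to the carbonyl carbon C7, and C7 back to C3. Two bonds break, C3-C7 and C9-O8, and no new pair of atoms is joined. C3-C1 rises to a double bond, as do C4-C9 and O8-C7, and C1-C4 drops to a single bond. The varied group stands directly on C3, one end of the breaking bond C3-C7. The products are carbon dioxide, which holds C7, O8 and the carbonyl oxygen, and a diene with the chain C3, C1, C4, C9, which bears the varied group on C3 and has a methylene end at C9.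

A gap is called only where it is larger than 1.0 kcal/mol; for either member a barrier is the height above the reactant at its lowest located minimum; the geometries come from B3LYP-D3(BJ)/def2-SVP for both kinds of energy, the harmonic frequencies from the same level; the level and the medium stay the same throughout: B3LYP-D3(BJ)/def2-SVP, in the gas phase; for the free energies every molecule counts as an ideal gas at 1 atm and 298.15 K.

The barriers in electronic energy are 40.6 kcal/mol for the tert-butyl member and 37.8 kcal/mol for the 4-pyridyl member: the two lie 2.8 kcal/mol apart, and the 4-pyridyl member has the lower barrier.

For the tert-butyl member the barrier in free energy is 37.7 kcal/mol, for the 4-pyridyl member it is 35.5 kcal/mol, a gap of 2.2 kcal/mol with the 4-pyridyl member as the lower.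

The barriers move by -2.9 kcal/mol for the tert-butyl member and by -2.3 kcal/mol for the 4-pyridyl member between electronic energy and free energy; the 4-pyridyl member's barrier less the tert-butyl member's makes a gap of -2.8 kcal/mol before the change and of -2.2 kcal/mol after, a move of 0.6 kcal/mol.

Across 387 counted pairs of 306 reactions in this class, a gap moves by 0.5 kcal/mol in the median where a barrier moves by 2.1 kcal/mol (sizes alone), and by 1.1 kcal/mol or less in eight pairs of ten; counted over the 267 pairs whose gap is called in electronic energy: the same order in free energy in 242, the other order in 1, too close to call in 24; this pair is among those counted.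

Where a further pair of the class comes in, take the gap in electronic energy as the estimate of the gap in free energy, usually to within 1.1 kcal/mol; a single barrier is another matter: its median move, 2.1 kcal/mol, is at least twice the gap's, 0.5 kcal/mol; these numbers leave aside how near the harmonic treatment comes to the truth.

This pair's own move of the gap, 0.6 kcal/mol, lies within the 1.1 kcal/mol that covers eight cases of ten; the order of the two holds, with the 4-pyridyl member the lower in electronic energy as in free energy.

How often such an estimate holds was counted on some computed cases of the class; for further cases it may hold less often.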